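`[CH2:5]=[S+:2][O-:8].COC(=O)[CH:9]=[CH2:6]>>COC(=O)[C@H:9]1[O:8][S:2][CH2:5][CH2:6]1`

`[CH2:5]=[S+:2][O-:8].CO[CH:9]=[CH2:6]>>CO[C@@H:9]1[O:8][S:2][CH2:5][CH2:6]1`

Each of the two reactions drawn here, read from left to right, is a 1,3-dipolar cycloaddition of a sulfine (a thiocarbonyl oxide) to an alkene.

The two reactions differ at one position, the group on C9: the methoxycarbonyl member carries a methoxycarbonyl group there, the methoxy member a methoxy group. The dipole in both is the same sulfine, in which the methylene carbon C5 is double-bonded to S2, which has a formal positive charge, and S2 is singly bonded to O8, which has a formal negative charge. The partner in each member is a terminal alkene whose double bond joins the methylene carbon C6 to C9, which also bears a hydrogen. Two bonds form: C5-C6 and O8-C9. C5-S2 drops to a single bond, and C6-C9 drops to a single bond. The changed group therefore sits on an atom that gains a bond. Each product is a saturated five-membered ring, running O8, S2, C5, C6, C9, with no formal charges.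

No structure is optimised anew for either level: the geometries are those of B3LYP-D3(BJ)/def2-SVP; at 1.0 kcal/mol or less a gap counts as too close to call; the barriers are given in electronic energy, in the gas phase; a barrier means, for both members, the height above the separated molecules.

For the methoxycarbonyl member the barrier at M06-2X/def2-TZVP is 14.2 kcal/mol, for the methoxy member it is 13.0 kcal/mol, a gap of 1.2 kcal/mol with the methoxy member as the lower.

At ωB97M-V/def2-TZVP one finds a barrier of 15.2 kcal/mol for the methoxycarbonyl member and of 14.4 kcal/mol for the methoxy member: the two lie 0.8 kcal/mol apart, too close to call.

The barriers move by +1.0 kcal/mol for the methoxycarbonyl member and by +1.4 kcal/mol for the methoxy member between M06-2X/def2-TZVP and ωB97M-V/def2-TZVP; with its sign, as the methoxy member's barrier less the methoxycarbonyl member's, the gap reads -1.2 kcal/mol and then -0.8 kcal/mol: a move of 0.4 kcal/mol.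

For the 481 pairs counted in this class, which 378 reactions make up, a gap moves by 0.2 kcal/mol in the median where a barrier moves by 0.3 kcal/mol (sizes alone), and by 0.4 kcal/mol or less in eight pairs of ten; the order that is called at M06-2X/def2-TZVP, in 337 pairs, stands at ωB97M-V/def2-TZVP in 320, is turned round in none and is too close to call in 17; the count takes in this pair too.

If a further pair of this class is in question, the gap at M06-2X/def2-TZVP stands for the gap at ωB97M-V/def2-TZVP, give or take 0.4 kcal/mol in eight cases of ten; a single barrier moves further, though by less than twice as much: 0.3 kcal/mol in the median against 0.2 kcal/mol; these numbers are on the change of level alone, not on how true either level is.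

Worked on this pair: a move of 0.4 kcal/mol, within the allowance of 0.4 kcal/mol; and the order that is called at M06-2X/def2-TZVP cannot be called at ωB97M-V/def2-TZVP.

How often such an estimate holds was counted on some computed cases of the class; for further cases it may hold less often.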